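Two bonds have to be made and one broken in `C[C:5]#[CH:6].Fc1c(F)c(F)c([S:8][OH:2])c(F)c1F>>C[C:5](=[CH2:6])[S@:8](c1c(F)c(F)c(F)c(F)c1F)=[O:2]`: C6-H2 and C5-S8 form, and O2-H2 breaks. As drawn, from left to right, this step is a syn addition of a sulfenic acid to an alkyne over five centres, giving the vinyl sulfoxide. Partner A is `[CH:6]#[C:5]C`, which bears C5 and C6, and partner B is `[OH:2][S:8]c1c(F)c(F)c(F)c(F)c1F`, which bears O2, S8 and H2.

Start with what the drawing shows. C5 carries the methyl group, C6 carries one hydrogen, and these two carbons share a triple bond that is drawn as a double bond in the product. S8 carries a ring with five fluorine atoms and is bonded to O2 by a single bond that is drawn as a double bond in the product, and H2 is bonded to O2. H2 has to pass from O2 to C6, and S8 has to bond to C5. A sceptic asks several things here. Does an intermediate stand between the two ends, or do all three changes belong to one passage? How far has each bond come at the saddle point? Which partner gives electrons? What does the whole step cost?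

Take the shape of the path to begin with. The path runs in one stage.

How far apart are the reacting atoms at the saddle point? The optimised structure has C6-H2 at 1.37 Å and C5-S8 at 2.46 Å and O2-H2 at 1.22 Å at the transition state. Those lengths mean nothing without their end points, and the path runs from O2-H2 at 0.98 Å at the reactant end of the path to C6-H2 at 1.09 Å at the product end of the path and C5-S8 at 1.84 Å.

Different bonds need a common measure, and charges are IAO charges and bond orders are Wiberg bond orders in the IAO basis, at B3LYP-D3(BJ)/def2-SVP. By that measure, C6-H2 has covered 44% of the way to its product bond order at the transition state, and O2-H2 has covered 45% of the way to its product bond order. For the bond to sulfur, C5-S8 has covered 38% of the way to its product bond order. O2-H2 and C6-H2 are about equally far along at the transition state. Where, then, does the saddle point stand? The saddle point is central, and the three forming and breaking bonds have made 42% of their change in bond order on average at the transition state.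

What actually moves as the structure crosses the saddle point? The computed structure has a single imaginary frequency of 1188i cm-1. In that mode, O2-H2 makes up 51% of the stretching of the three forming and breaking bonds in the imaginary mode, and C6-H2 makes up 49% of the stretching of the three forming and breaking bonds in the imaginary mode. For the remaining bond, C5-S8 makes up 0% of the stretching of the three forming and breaking bonds in the imaginary mode.

Two quantities speak to the question of electrons. Among the frontier orbitals, the gap from the HOMO of partner A to the LUMO of partner B at B3LYP-D3(BJ)/def2-SVP, 5.4 eV, is smaller than the gap from the HOMO of partner B to the LUMO of partner A at B3LYP-D3(BJ)/def2-SVP, 8.2 eV. In the charges of the calculation, partner A has taken up 0.06 e of charge at the transition state.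

Now the cost, and here the convention has to be fixed: unless the sentence names something else, read every energy as enthalpy at ωB97M-V/def2-TZVP on geometries from B3LYP-D3(BJ)/def2-SVP in the gas phase and every barrier as measured from the complex of the two partners. How high is the climb? The calculation gives a barrier of 19.9 kcal/mol at ωB97M-V/def2-TZVP//B3LYP-D3(BJ)/def2-SVP in the gas phase, in enthalpy, above the complex of the two partners.

What does it take to bend each partner into shape? The electronic distortion energy of partner B at B3LYP-D3(BJ)/def2-SVP in the gas phase, 28.5 kcal/mol, is larger than that of partner A, 17.0 kcal/mol. For the balance with the attraction between them, the 17.0 kcal/mol of electronic energy to distort partner A, the 28.5 kcal/mol of electronic energy to distort partner B and the electronic interaction energy of -35.0 kcal/mol between them add up to the barrier of 10.5 kcal/mol in electronic energy above the separated molecules at B3LYP-D3(BJ)/def2-SVP in the gas phase.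

Where does the step end? It closes with a -17.9 kcal/mol reaction energy at ωB97M-V/def2-TZVP//B3LYP-D3(BJ)/def2-SVP in the gas phase, in enthalpy, between the minima at the two ends of the path.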